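From `CCC=[C:9]=[O:4].CC(C)[C:5](C)=[C:2]=O>>CC/C=[C:9]1\[O:4][C:2](=O)[C@@:5]1(C)C(C)C` one would expect the carbonyl carbon of the second ketene to bond to the oxygen of the first and the alkyl-bearing carbon of the second to bond to the central carbon of the first. The step drawn here, read from left to right, is a [2+2] cycloaddition of two ketenes to a 4-alkylidene beta-lactone (the diketene type). Partner A is `CCC=[C:9]=[O:4]`, which bears O4 and C9, and partner B is `C[C:5](=[C:2]=O)C(C)C`, which bears C2 and C5.

In partner A, C9 is the central ketene carbon, double-bonded to O4 and to a carbon that bears an ethyl group. In partner B, C2 is the central ketene carbon and C5 the terminal one, and C5 bears a methyl and an isopropyl group. The drawn product holds a four-membered ring. C5-C9 and C2-O4 form, while C5-C2 and C9-O4 each drop to a single bond. C2 keeps its second oxygen as a carbonyl group outside the ring, and C9 keeps a double bond to the carbon with the ethyl group.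

The forecaster reasoned that the methyl and isopropyl groups would make C5 nucleophilic and that C9 would be electrophilic. The forecaster expected O4 to close onto C2 in the same event. The forecaster argued that C5-C9 would organise the approach and that it should stand considerably further along than C2-O4. The C2-O4 bond was thought to form largely once the carbon-carbon bond had developed. The carbon-oxygen distance should therefore stay long. The forecaster concluded that the progress in C5-C9 would make the transition state central overall. For the barrier, the forecaster expected the methyl and isopropyl groups to raise it somewhat as a quaternary centre forms at C5. The forecaster reasoned that the same groups would also make C5 a better nucleophile. The forecaster judged the net effect to be limited.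

The calculation now takes up these questions in turn. The search ends on a structure with a single imaginary frequency of 368i cm-1, and the path has a single stage.

The new carbon-carbon ring bond ends at a C5-C9 distance of 1.52 Å at the product end of the path. On the way there the path passes through a C5-C9 distance of 1.74 Å at the transition state; the forecast of 2.05 Å for C5-C9 is 0.31 Å longer than the calculated value. The ring bond to oxygen ends at a C2-O4 distance of 1.39 Å at the product end of the path. The computed structure shows a C2-O4 distance of 2.41 Å at the transition state. The forecast of 2.30 Å for C2-O4 is 0.11 Å shorter than the calculated value and counts as a hit.

Next come bond orders and charges: charges are IAO charges and bond orders are Wiberg bond orders in the IAO basis, at B3LYP-D3(BJ)/def2-SVP. The bond order of C5-C9 at the transition state, 0.62, is larger than that of C2-O4, 0.12. The two bonds inherited from the ketenes show a C5-C2 bond order of 1.21 at the transition state and a C9-O4 bond order of 1.47. C5-C9 stands at 64% of its change in bond order, and C2-O4 stands at 11% of its change in bond order. On average the two forming bonds stand at 38% of their change in bond order, with a synchronicity of 0.30 at the transition state. The blind forecast that the transition state would be central does not hold: this is an early transition state. As for the sequence, along the path C2-O4 lags behind C5-C9.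

Charge moves between the ketenes as well: partner B has given up 0.48 e of charge at the transition state, and partner A has taken up 0.48 e of charge at the transition state. The oxygen of partner A appears as O4 with a charge of -0.29 e at the reactant end of the path and then O4 with a charge of -0.55 e at the transition state. Its carbon neighbour appears as C9 with a charge of 0.42 e at the reactant end of the path and then C9 with a charge of 0.27 e at the transition state. In partner B the terminal carbon appears as C5 with a charge of -0.20 e at the reactant end of the path and then C5 with a charge of -0.07 e at the transition state, and the central carbon as C2 with a charge of 0.40 e at the reactant end of the path and then C2 with a charge of 0.55 e at the transition state. Among the frontier orbitals, the gap from the HOMO of partner A to the LUMO of partner B at B3LYP-D3(BJ)/def2-SVP, 5.5 eV, is larger than the gap from the HOMO of partner B to the LUMO of partner A at B3LYP-D3(BJ)/def2-SVP, 4.9 eV.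

Energies remain. Barriers are counted from the complex of the two partners; unless something else is named they are given in electronic energy with zero-point energy, in the gas phase, at ωB97M-V/def2-TZVP//B3LYP-D3(BJ)/def2-SVP. Between the two ends of the step lies a -27.6 kcal/mol reaction energy in electronic energy with zero-point energy between the minima at the two ends of the path at ωB97M-V/def2-TZVP//B3LYP-D3(BJ)/def2-SVP in the gas phase. The price of reshaping the two molecules is set out next: the electronic distortion energy of partner A at B3LYP-D3(BJ)/def2-SVP in the gas phase, 28.7 kcal/mol, is larger than that of partner B, 13.9 kcal/mol. Against that price stands an electronic interaction energy of -26.5 kcal/mol between the two distorted partners at the transition state at B3LYP-D3(BJ)/def2-SVP in the gas phase. The 28.7 kcal/mol of electronic energy to distort partner A, the 13.9 kcal/mol of electronic energy to distort partner B and the electronic interaction energy of -26.5 kcal/mol between them add up to the barrier of 16.1 kcal/mol in electronic energy above the separated molecules at B3LYP-D3(BJ)/def2-SVP in the gas phase. The climb comes out as a barrier of 21.3 kcal/mol in electronic energy with zero-point energy above the complex of the two partners at ωB97M-V/def2-TZVP//B3LYP-D3(BJ)/def2-SVP in the gas phase. The blind forecast of 24.0 kcal/mol for the barrier in electronic energy with zero-point energy above the complex of the two partners at ωB97M-V/def2-TZVP//B3LYP-D3(BJ)/def2-SVP in the gas phase lies 2.7 kcal/mol over the calculated value.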